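Notes to self on the loss of dihydrogen from `CCOCCO`, starting at the reactant minimum with every bond still as drawn. Labelled, the molecule is `CCOC[CH2:1][OH:6]`. The ethoxy end and the methylene next to the ether oxygen are spectators. The action sits at the alcohol end: C1 carries H1, C1 is bonded to O6, and O6 carries H6.

The products are `CCOC[CH:1]=[O:6]` and `[H][H]`. Reading the two sides against each other: C1-H1 breaks, O6-H6 breaks, and H1-H6 forms. C1-O6 rises to a double bond. The reacting atoms C1, H1, H6 and O6 close a ring of four atoms at the transition state.

Questions to carry along the path. Where in the bond-changing stretch does the transition state lie? How does the new bond between the two hydrogens stand there against the two breaking bonds? How high is the barrier? Does the path have any break in it?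

Two conventions to fix. On the bond side, bond orders are Wiberg bond orders in the IAO basis. On the energy side, unless something else is named, an energy here is an electronic energy at B3LYP-D3(BJ)/def2-SVP in the gas phase, and a barrier is counted from the minimum at the reactant end of the path.

On the overall shape, the path has a single stage.

Now walk it. The thing to look at in the ring is the gap between H1 and H6, set beside the two bonds that still hold these hydrogens to C1 and O6. In the calculation, 24% into the stretch of the path in which the bonds change, the electronic energy at B3LYP-D3(BJ)/def2-SVP in the gas phase stands at 72.6 kcal/mol above the minimum at the reactant end of the path; H1-H6 is 1.25 Å long (bond order 0.06), C1-H1 is 1.37 Å long (0.72), O6-H6 is 1.16 Å long (0.54).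

Next question: where is each bond at its midpoint? For the hydroxyl hydrogen, O6-H6 is half changed at 30% of the stretch of the path in which the bonds change. For the hydrogen on carbon, C1-H1 is half changed at 40% of that stretch. For the new bond, H1-H6 is half changed at 60% of that stretch.

Then the location of the saddle point itself: the transition state comes at 45% of that stretch. By the degree of bond change, judged by how far the bond changes have come, the transition state is central.

How do the three bonds stand against each other at that point? Computed bond orders say that C1-H1 is further along than H1-H6 at the transition state. Likewise, at the transition state, H1-H6 is less advanced than O6-H6.

On the product side of the saddle point, the thing to check is what still ties H1 to C1 and H6 to O6, and how the pair of hydrogens looks as a molecule of its own. Here 72% into the stretch of the path in which the bonds change, the electronic energy at B3LYP-D3(BJ)/def2-SVP in the gas phase stands at 71.9 kcal/mol above the minimum at the reactant end of the path; H1-H6 is 0.79 Å long (bond order 0.66), C1-H1 is 1.67 Å long (0.09), O6-H6 is 1.67 Å long (0.01).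

That leaves the height of the saddle point. The path's own level gives an 89.8 kcal/mol barrier in electronic energy above the minimum at the reactant end of the path at B3LYP-D3(BJ)/def2-SVP in the gas phase. The single point on the same geometry comes out as a 91.8 kcal/mol barrier in electronic energy above the minimum at the reactant end of the path at ωB97M-V/def2-TZVP//B3LYP-D3(BJ)/def2-SVP in the gas phase.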